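What can be read off the drawing before any energy is named? The reaction is `C/[CH:1]=[CH:3]\[CH:8]=[CH2:9].c1coc([CH:6]=[O:7])n1>>C[C@H:1]1[CH:3]=[CH:8][CH2:9][O:7][C@H:6]1c1ncco1`. The diene carries a methyl group on C1, one of the atoms that gains a bond, and C9 at its other end is a methylene end. The aldehyde brings C6 and O7, and the new bonds are C1-C6 and C9-O7. Within the ring that closes, C3-C8 rises to a double bond, C1-C3 and C8-C9 drop to single bonds, and C6-O7 drops to a single bond. The one change sits directly on a reacting atom: C6 bears the oxazol-2-yl group here, and in the other member it bears the difluoromethyl group, the aldehyde being `O=CC(F)F`.

What should that change do to the barrier? The forecaster reasoned that a group pulling electron density out of the aldehyde should lower the barrier. It expected the difluoromethyl group to pull by induction alone. The forecaster argued that the oxazol-2-yl ring would conjugate with the carbonyl and stabilise the aldehyde before reaction. The forecaster thought that the ring would partly lose this conjugation as C6 pyramidalized. The forecaster concluded that the difluoromethyl member would have the lower barrier and guessed how wide the gap would be.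

Unless something else is named, an energy here is an electronic energy at ωB97M-V/def2-TZVP on geometries from B3LYP-D3(BJ)/def2-SVP in the gas phase and a barrier is counted from the separated molecules. Take the order of the two barriers. The blind forecast that the difluoromethyl member would have the lower barrier holds: the barrier in electronic energy above the separated molecules at ωB97M-V/def2-TZVP//B3LYP-D3(BJ)/def2-SVP in the gas phase for the difluoromethyl member, 25.7 kcal/mol, is lower than that for the oxazol-2-yl member, 28.5 kcal/mol. And the gap itself: the blind forecast of 2.0 kcal/mol for the gap by which the difluoromethyl member would lie below the other, both barriers taken in electronic energy above the separated molecules at ωB97M-V/def2-TZVP//B3LYP-D3(BJ)/def2-SVP in the gas phase, came out 0.8 kcal/mol too small, which counts as a hit. Read from one member to the other, the barrier in electronic energy above the separated molecules at ωB97M-V/def2-TZVP//B3LYP-D3(BJ)/def2-SVP in the gas phase of the oxazol-2-yl member lies 2.8 kcal/mol above that of the difluoromethyl member.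

What has to be known now is how each transition state is built. In both reactions the reacting atoms form a ring of six atoms there, and both paths are exo. Bond orders are Wiberg bond orders in the IAO basis, at B3LYP-D3(BJ)/def2-SVP. The varied group stands on C6. The bond to ask about next is C1-C6, and with it the mean of the two forming bonds. The two members are about the same in the mean share of their change in bond order that the two forming bonds have made and the share of its change in bond order that C1-C6 has made, all at the transition state. That leaves C9-O7, the bond that joins the aldehyde oxygen to the methylene end. How far has it come in each member? The share of its change in bond order that C9-O7 has made at the transition state of the oxazol-2-yl member, 43%, is larger than that at the transition state of the difluoromethyl member, 35%. Within the oxazol-2-yl member, do the two new bonds stand level? At the transition state of the oxazol-2-yl member, C1-C6 and C9-O7 are about equally far along. How evenly do the forming bonds change across the pair? The synchronicity at the transition state of the difluoromethyl member, 0.86, is smaller than that at the transition state of the oxazol-2-yl member, 0.99. And where on the path does the saddle point stand? The transition state is central in both members.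

A sceptic still has to ask where the step ends, with the ring closed and the molecules relaxed. The reaction energy in electronic energy between the separate, relaxed molecules of the two sides at ωB97M-V/def2-TZVP//B3LYP-D3(BJ)/def2-SVP in the gas phase for the oxazol-2-yl member, -26.5 kcal/mol, is higher than that for the difluoromethyl member, -33.5 kcal/mol. One check is left, on the two barriers from the method that supplied the geometries. The barrier in electronic energy above the separated molecules at B3LYP-D3(BJ)/def2-SVP in the gas phase for the oxazol-2-yl member, 23.7 kcal/mol, is higher than that for the difluoromethyl member, 19.9 kcal/mol.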